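Every bond persists through the step in both molecules, and each start and end are drawn alike. The first is compound P, `C(=C\c1cc(ccc1)C(O)=O)/c1ccc(OC[c:5]2n(C(C)C)n[n:1][c:6]2-[c:7]2[c:2](Cl)ccc[c:3]2[Cl:4])cc1Cl`, in which a dichlorophenyl ring is joined to a triazole through C7-C6. The second is compound Q, `[Cl:8][c:9]1cc(c[cH:14][c:10]1-[c:12]1[c:13](nc(N(CC2CC2)CC2CC2)c([n:16]1)CC)[CH2:11]C)Cl`, in which a dichlorophenyl ring is joined to a pyrazine through C12-C10. Each shows the passage of two joined aromatic rings through a common plane. During such a turn the benzene ring swings about the axis, and each of its flanking atoms sweeps past a flanking atom of the heterocycle. A neural network potential named OrbMol v2 yielded both energies and geometries. Both turns are treated here in the same order, from the drawing to the computed figures. The heterocycle flanks of the axis are of a single kind in both molecules, whereas the benzene flanks carry different atoms, and the heterocycles themselves are a triazole and a pyrazine. Next to the axis of compound P, C3 bears a chlorine, C2 bears a chlorine, C5 bears a methylene carbon and N1 is bare. Next to the axis of compound Q, C9 bears a chlorine, C14 bears a hydrogen, C13 bears a methylene carbon and N16 is bare. These molecules differ in more than the groups next to the axis. Compound P carries an isopropyl group on its triazole, and its methylene carbon leads through an ether oxygen to a chlorinated benzene ring, an alkene and a benzoic acid. Compound Q carries ethyl groups and a tertiary amine with cyclopropylmethyl arms on its pyrazine, and its benzene ring holds a further chlorine opposite C10. Going through the plane brings C3 of compound P past N1 and C2 past C5. The twist of one ring against the other of compound P is about 65° in the starting form, 8° at the top of the barrier and about 65° in the final form. Where C3 of compound P passes N1, the nearest approach is Cl4···N1 at 2.74 Å. In compound Q the methylene carbon on C13 carries a methyl group and H11, and H14 sits on C14. At the top of the barrier C13 of compound Q faces C14 and N16 faces C9. The angle between the two ring planes of compound Q goes from about 75° in the starting form to 3° at the top of the barrier and to about 70° in the final form. The torsion C13-C12-C10-C9 of compound Q is -178° at the top of the barrier. On the edge where C13 of compound Q faces C14, the closest contact at the top of the barrier is H11···H14 at 1.77 Å. On the edge where N16 of compound Q faces C9, the closest contact at the top of the barrier is N16···Cl8 at 2.82 Å. At the top of the barrier the angle C13-C12-C10 of compound Q comes to 128°; it is 123° in the starting form and 123° in the final form. In the starting form C12-C10 of compound Q is 1.49 Å, at the top of the barrier 1.50 Å, in the final form 1.49 Å. Barriers start from the starting minimum, as gas-phase electronic energy. The calculation shows a 23.3 kcal/mol barrier for compound P and a saddle point 12.5 kcal/mol above the start for compound Q. A single starting conformer stands behind each barrier. The end of compound P lies at 0.1 kcal/mol against the start, which counts as level. The potential was built to copy ωB97M-V in def2-TZVPD. End minus start of compound Q comes to 0.2 kcal/mol, and the two count as level. Each molecule has one computed saddle point here, and others may exist. Set side by side, the figures compare a turn with chlorine on both benzene flanks and a turn with chlorine on a single benzene flank. From compound Q to compound P the barrier goes up by 10.8 kcal/mol.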